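`c1n[cH:3][nH:2][cH:1]1`

Student: What does a cyano group on C3 do to the barrier for moving H1 from C1 to N2 in imidazole?

Start with the structures as drawn. The parent is `c1n[cH:3][nH:2][cH:1]1`, and the substituted ring is `N#C[c:3]1nc[cH:1][nH:2]1`. In both, C1 carries H1, and its ring neighbour N2 already carries one hydrogen. N2-H1 forms and C1-H1 breaks, with C1, N2 and H1 making a ring of three atoms at the transition state. The product, `C1=[C-:1][NH2+:2][CH:3]=N1` for the parent, is drawn with a negative formal charge on C1 and a positive one on N2. The varied group sits on C3, the carbon between the two ring nitrogens. C3 is bonded to N2 and stands two bonds away from C1, so the change is made next to one reacting atom and not on it.

From the structures alone, the forecaster reasoned that the lone pair left on C1 would lie in the ring plane, and that the cyano group could help it only by a weak pull through two bonds. The forecaster argued that the positive charge on N2 would feel the cyano group at one bond, and that this nitrogen should be less willing to take a second hydrogen. The forecaster concluded that the two effects would partly cancel, that the parent ring should cross at the smaller cost, and that the gap should be small.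

Now we need energies, and a convention for them: barriers are counted from the minimum at the reactant end of the path; unless something else is named they are given in electronic energy, in the gas phase, at ωB97M-V/def2-TZVP//B3LYP-D3(BJ)/def2-SVP. At this level of theory, the barrier of the cyano member lies 2.4 kcal/mol above that of the hydrogen member. On the order of the two members, the forecast that the hydrogen member would have the lower barrier holds: the barrier for the hydrogen member, 92.8 kcal/mol, is lower than that for the cyano member, 95.2 kcal/mol. On the size of the difference, the forecast of 1.5 kcal/mol for the gap by which the hydrogen member would lie below the other came out 0.9 kcal/mol too small, which counts as a hit.

Next, the transition states. A word on the yardstick: the bond orders are of Wiberg's kind, in the IAO basis, at B3LYP-D3(BJ)/def2-SVP. N2 is the atom beside the cyano group, and N2-H1 is the bond to ask about at the start. The calculation gives that N2-H1 has made 63% of its change in bond order at the transition state of the hydrogen member, and that N2-H1 has made 62% of its change in bond order at the transition state of the cyano member. For the bond at the other end of the shift, C1-H1 has made 68% of its change in bond order at the transition state of the hydrogen member, while C1-H1 has made 67% of its change in bond order at the transition state of the cyano member. Within each member, at the transition state of the hydrogen member, C1-H1 and N2-H1 are about equally far along, and C1-H1 and N2-H1 are about equally far along at the transition state of the cyano member. Set side by side at this level, the two members are about the same in the mean share of their change in bond order that the two forming and breaking bonds have made, the share of its change in bond order that N2-H1 has made, the share of its change in bond order that C1-H1 has made and the synchronicity, all at the transition state. As for the place on the path, the transition state is late in both members.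

Where does each step end? The calculation finds that the reaction energy in electronic energy between the minima at the two ends of the path at ωB97M-V/def2-TZVP//B3LYP-D3(BJ)/def2-SVP in the gas phase for the hydrogen member, 81.4 kcal/mol, is lower than that for the cyano member, 83.4 kcal/mol. What comes with the lower barrier in this pair?

In this pair the lower barrier at ωB97M-V/def2-TZVP goes with the lower reaction energy between the minima at the two ends of the path.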